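The question is which bonds change in `C[CH2:2][CH:1](C)[NH:6][NH:9]N>>C[CH-:1]/[NH+:6]=[N:9]/N.C[CH3:2]`, and how its barrier is to be read for a further step of the same class. In the reactant `C[CH2:2][CH:1](C)[NH:6][NH:9]N`, C1 bears a methyl group, a hydrogen, N6 and the methylene carbon C2, which itself bears a methyl group; N6 bears a hydrogen and N9, and N9 bears H9 and a terminal amino group. What changes in this step is this: a carbon-hydrogen bond forms, a carbon-carbon bond breaks, a hydrogen-nitrogen bond breaks and a nitrogen-nitrogen single bond becomes a double bond; the class of this step holds steps that start from one molecule, taken from a public data set and computed anew, that share one pattern of such changes with it. Of a structure only the changing bonds, and which of them have an atom in common, decide on membership; 10 non-hydrogen atoms is the largest member's size. The reactant is an uncharged open chain of three nitrogen atoms, attached through N6 to a four-carbon chain whose two inner carbons are C1 and C2. The C1-C2 bond breaks, and this divides the four-carbon chain between those inner carbons. The N9-H9 bond breaks in the same step, taking H9 from the middle nitrogen. The C2-H9 bond forms. In the reactant, C2 and H9 are joined through C1, N6 and N9, so the new bond links the two ends of a five-atom stretch. One molecule gives two. C2 with its methyl group and H9 makes ethane. The other product has a double bond drawn between N6 and N9, a negative charge on C1 and a positive charge on N6; C1 now bears a methyl group, a hydrogen and N6, while N9 bears the amino group and N6 alone of the two nitrogens bears a hydrogen. The two barriers are taken from the minimum at the reactant end of the path; one level serves throughout, B3LYP-D3(BJ)/def2-SVP, for geometries and harmonic frequencies too; free energies are for an ideal gas at 1 atm, 298.15 K; in this class one molecule passes through the saddle point. A Gibbs free energy of activation adds to the electronic barrier the changes in zero-point energy, thermal enthalpy and, times minus the temperature, entropy. A correction of -4.6 kcal/mol leads from this step's barrier of 60.7 kcal/mol in electronic energy to 56.1 kcal/mol in free energy. Over 51 counted steps of the class: a median correction of -5.5 kcal/mol, -6.5 kcal/mol to -4.6 kcal/mol for four in five; this step's correction lies at the upper end of that range. On a further step of the class take 5.5 kcal/mol off the electronic barrier and keep a margin of 1.0 kcal/mol: that held in at least four of five counted steps. Tried on this step: 60.7 kcal/mol with 5.5 kcal/mol taken off comes to 55.2 kcal/mol; the calculation gives 56.1 kcal/mol: 0.9 kcal/mol off, inside the margin. B3LYP-D3(BJ)/def2-SVP puts this step's electronic barrier too low: on the same geometries ωB97M-V/def2-TZVP gives 67.9 kcal/mol.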